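`CC[C:7]#[CH:1].C[BH:3]C`

An ethyl group sits on C7 of the terminal alkyne `CC[C:7]#[CH:1]`, whose other alkyne carbon, C1, carries one hydrogen; two methyl groups and the hydrogen H3 sit on boron B3 in dimethylborane, `C[BH:3]C`. The whole step as drawn is `CC[C:7]#[CH:1].C[BH:3]C>>CC[C:7](=[CH2:1])[B:3](C)C`. The step drawn here, read from left to right, is a hydroboration of an alkyne by a free monomeric borane, boron and hydrogen adding to one side over four centres. The product side is a single molecule, the alkenylborane `CC[C:7](=[CH2:1])[B:3](C)C`. Between the named atoms, C7-B3 forms and C1-H3 forms, while B3-H3 breaks. C7-C1, a triple bond in the alkyne, is drawn as a double bond in the product. Boron stands on the internal carbon C7, the one bearing the ethyl group, and the former H3 stands on the terminal carbon C1, which bears two hydrogens in the product as a methylene end. B3 has three carbon neighbours on the product side, C7 among them. Throughout this class two molecules become one; energies, geometries and harmonic frequencies alike come from B3LYP-D3(BJ)/def2-SVP, gas phase; a reaction energy here is the product side's energy less the reactant side's, taken between the separate, relaxed molecules of the two sides. This step has an electronic reaction energy of -50.7 kcal/mol; with zero-point energy it stands at -46.2 kcal/mol: a correction of +4.5 kcal/mol. Joining two molecules into one turns part of their free motion into vibrations; each vibration holds zero-point energy even at absolute zero, and the product side carries more of that energy. Over 22,029 computed steps of every class in which two molecules become one (up to 28 non-hydrogen atoms), around a median of +4.5 kcal/mol, four in five of the corrections lie from +3.4 kcal/mol to +5.6 kcal/mol; for a similar step of a class not counted here: add 4.5 kcal/mol to its electronic reaction energy; margin 1.1 kcal/mol. That count is mostly of cycloadditions, though, and a whole class of any kind can lie outside its margin. For the 104 steps counted in this class alone the correction has a median of +4.4 kcal/mol and spans +3.8 kcal/mol to +4.6 kcal/mol in four cases of five; the step told here stands inside that range. The reaction energy with zero-point energy of a further step of this class is estimated by its electronic reaction energy plus 4.4 kcal/mol, the margin being 0.6 kcal/mol, that range's farthest reach from its median; what the margin covers is the correction's spread, not the error of a reaction energy. For this step the coarser estimate, -46.2 kcal/mol, meets the computed value to the tenth. Worked with the class's median, -50.7 kcal/mol plus 4.4 kcal/mol comes to -46.3 kcal/mol, 0.1 kcal/mol from the computed -46.2 kcal/mol, inside the class's margin of 0.6 kcal/mol; here the coarser rule comes nearer.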